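The molecule at the reactant end of the path, `CC[C@@:5]1(c2ccc([N+](=O)[O-])cc2)[CH2:6][C:1](=O)[O:3]1`, contains a four-membered ring. Going round that ring, C1 is bonded to O3, O3 to C5, C5 to C6 and C6 back to C1. C1 also bears a doubly bonded oxygen outside the ring, and C6 is a methylene carbon. C5 bears an ethyl group and a phenyl ring with a nitro group in the para position, and these two groups stay on C5 on both sides of the arrow. The step as drawn is `CC[C@@:5]1(c2ccc([N+](=O)[O-])cc2)[CH2:6][C:1](=O)[O:3]1>>CC[C:5](c1ccc([N+](=O)[O-])cc1)=[O:3].O=[C:1]=[CH2:6]`. As drawn, from left to right, this step is a [2+2] cycloreversion of a beta-lactone to a ketene and a carbonyl compound. Reading the two sides against each other, C6-C5 breaks and O3-C1 breaks, so one molecule gives two. All four ring atoms take part, each losing one ring partner and keeping the other. O3 stays on C5, and C5-O3 rises to a double bond in `CC[C:5](=[O:3])c1ccc([N+](=O)[O-])cc1`. C6 stays on C1, and C6-C1 rises to a double bond in `[CH2:6]=[C:1]=O`, where C1 keeps its outer oxygen. C5 ends as the carbonyl carbon bearing the ethyl group and the aryl ring, and C6 ends as the methylene end of the ketene.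

For all the numbers that come next, energies are given in electronic energy at B3LYP-D3(BJ)/def2-SVP in the gas phase, unless something else is named, and a barrier is counted from the minimum at the reactant end of the path. The bond orders are of Wiberg's kind, in the IAO basis. Along the path the bonds change in one stage. C6-C5 and O3-C1 are the two bonds that break, and the path is read along them. What lengths and bond orders do these two bonds have on the way up? At 51% of the stretch of the path in which the bonds change the electronic energy at B3LYP-D3(BJ)/def2-SVP in the gas phase is 48.0 kcal/mol above the minimum at the reactant end of the path, with C6-C5 at 2.34 Å (bond order 0.40), O3-C1 at 1.54 Å (0.71). Where does the transition state lie? The transition state comes at 59% of the stretch of the path in which the bonds change. Judged by how far the bond changes have come, the transition state is central. How high is that point? The step has a barrier of 48.8 kcal/mol in electronic energy above the minimum at the reactant end of the path at B3LYP-D3(BJ)/def2-SVP in the gas phase. Beside it stands a barrier of 55.7 kcal/mol in electronic energy above the minimum at the reactant end of the path at ωB97M-V/def2-TZVP//B3LYP-D3(BJ)/def2-SVP in the gas phase. And what remains of C6-C5 and O3-C1 beyond the transition state? At 77% of the stretch of the path in which the bonds change the electronic energy at B3LYP-D3(BJ)/def2-SVP in the gas phase is 44.7 kcal/mol above the minimum at the reactant end of the path, with C6-C5 at 2.57 Å (bond order 0.10), O3-C1 at 1.87 Å (0.29). The point at 77% of that stretch is not the path's end: its energy stands 21.7 kcal/mol above the minimum at the product end of the path. The calculation gives a reaction energy in electronic energy between the minima at the two ends of the path at B3LYP-D3(BJ)/def2-SVP in the gas phase that comes to 23.0 kcal/mol.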